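Look at one starting structure, `C[N+:3]([B-:7](F)(F)[CH2:5][C:6](c1cccc(Cl)c1)=[CH2:2])=[CH2:1]`, and at the two paths that leave it. Both make and break the same bonds, as drawn in `C[N+:3]([B-:7](F)(F)[CH2:5][C:6](c1cccc(Cl)c1)=[CH2:2])=[CH2:1]>>C[N:3]([B:7](F)F)[CH2:1][CH2:2][C:6](c1cccc(Cl)c1)=[CH2:5]`. What differs between them is the name: one is the allyl shift over the boat, the other the allyl shift over the chair.

What do you find in that reactant? Boron B7 carries two fluorines, the nitrogen N3 and the methylene carbon C5. N3 also carries a methyl group and a double bond to the methylene end C1, and the drawing puts a formal plus charge on N3 and a formal minus charge on B7. C5 is joined to C6, and C6 bears the chlorophenyl ring and a double bond to the other methylene end, C2.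

Now walk round the atoms: C1, N3, B7, C5, C6, C2. Let C2 bond to C1 and the walk closes, giving a ring of six reacting atoms. What has to happen along it? C2-C1 forms, and C5-B7 breaks. C6-C5 rises to a double bond, C2-C6 drops to a single bond, and N3-C1 drops to a single bond. The allyl unit leaves boron by C5 and arrives on C1 by C2. What you get is `[CH2:5]=[C:6]([CH2:2][CH2:1][N:3](C)[B:7](F)F)c1cccc(Cl)c1`, where N3 holds C1, the methyl group and a boron with two fluorines, and the formal charges are gone.

And the two names? Over the boat, the six atoms at the saddle point lie roughly as in the boat form of cyclohexane; over the chair, roughly as in its chair form. That leaves you three questions. How far has each bond come at each transition state? How high is each barrier? And what tells the two transition states apart?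

Start with how far the bonds have come. Charges are IAO charges and bond orders are Wiberg bond orders in the IAO basis, at B3LYP-D3(BJ)/def2-SVP. Take the boat. C2-C1 has made 47% of its change in bond order at the transition state of the allyl shift over the boat path, and C5-B7 has made 34% of its change in bond order. Now the chair. C2-C1 has made 41% of its change in bond order at the transition state of the allyl shift over the chair path, and C5-B7 has made 22% of its change in bond order.

How high are the two saddle points? As a convention for what comes now, unless the sentence names something else, read every energy as electronic energy at ωB97M-V/def2-TZVP on geometries from B3LYP-D3(BJ)/def2-SVP in the gas phase and every barrier as measured from the reactant at its lowest located minimum. Between the two paths, going from the allyl shift over the boat path to the allyl shift over the chair path lowers the barrier in electronic energy above the reactant at its lowest located minimum at ωB97M-V/def2-TZVP//B3LYP-D3(BJ)/def2-SVP in the gas phase by 8.8 kcal/mol, from 17.3 kcal/mol to 8.5 kcal/mol. The allyl shift over the chair path is favoured over the allyl shift over the boat path, of the paths computed. For a second look at the same pair, the barrier in electronic energy above the reactant at its lowest located minimum at B3LYP-D3(BJ)/def2-SVP in the gas phase on the allyl shift over the chair path, 3.9 kcal/mol, is lower than that on the allyl shift over the boat path, 12.5 kcal/mol. You can set the two pairs side by side yourself.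

And the end of each path? Both arrive at the same drawn product. The reaction energy in electronic energy between the reactant and the product, each at its lowest located minimum at ωB97M-V/def2-TZVP//B3LYP-D3(BJ)/def2-SVP in the gas phase on the allyl shift over the boat path, -24.2 kcal/mol, and that on the allyl shift over the chair path, -23.7 kcal/mol, are about the same.

What, then, tells the transition states apart? Ask first where each one stands on its path. The transition state of the allyl shift over the boat path is central, and the transition state of the allyl shift over the chair path is early. Within the chair path, how do the two drawn changes stand to each other? C2-C1 is further along than C5-B7 at the transition state of the allyl shift over the chair path. Now set the paths side by side, one bond at a time. For the new bond, the share of its change in bond order that C2-C1 has made at the transition state of the allyl shift over the chair path, 41%, is smaller than that at the transition state of the allyl shift over the boat path, 47%. For the bond to boron, the share of its change in bond order that C5-B7 has made at the transition state of the allyl shift over the boat path, 34%, is larger than that at the transition state of the allyl shift over the chair path, 22%.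

What about the charges? The two paths are about the same in the charge on C5, the charge on B7 and the charge on C1, all at the transition state. On C2 the calculation has a charge of -0.33 e on C2 at the transition state of the allyl shift over the boat path, and beside it stands a charge of -0.31 e on C2 at the transition state of the allyl shift over the chair path.

Does the barrier go with the share of its change that C5-B7 has made at the transition state?

In this pair the lower barrier in electronic energy above the reactant at its lowest located minimum at ωB97M-V/def2-TZVP//B3LYP-D3(BJ)/def2-SVP in the gas phase goes with the smaller share of its change in bond order that C5-B7 has made at the transition state.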